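`N#C[C:5]([CH:6]=[CH2:9])=[CH2:2].C1CC1[CH:7]=[O:8]>>N#C[C:5]1=[CH:6][CH2:9][C@@H:7](C2CC2)[O:8][CH2:2]1`

`C[C:5]([CH:6]=[CH2:9])=[CH2:2].C1CC1[CH:7]=[O:8]>>C[C:5]1=[CH:6][CH2:9][C@@H:7](C2CC2)[O:8][CH2:2]1`

Each of the two reactions drawn here, read from left to right, is a hetero-Diels-Alder reaction of a diene with a heterodienophile.

In both reactions the heterodienophile is one and the same molecule, an aldehyde whose carbonyl carbon C7 carries a cyclopropyl group and whose oxygen is O8. The diene in both is a chain of four carbons, C2, C5, C6 and C9, drawn with double bonds at C5-C2 and C9-C6 and with C2 and C9 as its two methylene ends. Two bonds form: C9-C7, which joins one methylene end to the carbonyl carbon, and C2-O8, which joins the other methylene end to the oxygen. No bond breaks outright. As drawn, C5-C2, C9-C6 and C7-O8 each drop to a single bond, and C6-C5 rises to a double bond. The one group that is changed stands on C5, an inner carbon of the diene: a cyano group in the cyano member, a methyl group in the methyl member. C5 forms no new bond to the aldehyde; it stands next to C2, an atom that does. Each product is a ring of six atoms, C2, O8, C7, C9, C6 and C5, with the varied group on C5, a carbon of the ring's double bond, and the cyclopropyl group on C7.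

The kind of energy and the medium stay the same throughout: electronic energy, in the gas phase; the geometries come from B3LYP-D3(BJ)/def2-SVP for both levels; the two barriers have one kind of zero: the separated molecules; no lower barrier is named where the two lie within 1.0 kcal/mol.

The cyano member comes to a barrier of 30.1 kcal/mol at B3LYP/def2-SVP, the methyl member to one of 33.1 kcal/mol: the two lie 3.0 kcal/mol apart, and the cyano member has the lower barrier.

At B3LYP-D3(BJ)/def2-SVP the barrier is 23.3 kcal/mol for the cyano member and 26.3 kcal/mol for the methyl member, a gap of 3.0 kcal/mol with the cyano member as the lower.

Between B3LYP/def2-SVP and B3LYP-D3(BJ)/def2-SVP the two barriers move by -6.8 kcal/mol (the cyano member) and -6.8 kcal/mol (the methyl member): taken as the methyl member's barrier less the cyano member's, the gap is +3.0 kcal/mol before the change and after, no move to the tenth.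

With 509 pairs of 516 reactions of this class counted, a single barrier moves by a median of 7.2 kcal/mol, the gap of a pair by a median of 0.3 kcal/mol, signs left aside; eight of ten gaps keep within 0.8 kcal/mol; among the 349 pairs with a called gap at B3LYP/def2-SVP the order is the same at B3LYP-D3(BJ)/def2-SVP for 322, the other way round for 2 and too close to call for 25; this pair is among those counted.

With a further pair of the class in view, the gap at B3LYP-D3(BJ)/def2-SVP is usually found within 0.8 kcal/mol of the gap at B3LYP/def2-SVP; a barrier by itself moves by 7.2 kcal/mol in the median, at least twice as far as a gap (0.3 kcal/mol); these numbers leave aside how near either level comes to the truth.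

For this pair the gap's move is 0.0 kcal/mol: within the 0.8 kcal/mol of eight in ten; the pair's order holds: the cyano member has the lower barrier at B3LYP/def2-SVP and at B3LYP-D3(BJ)/def2-SVP.

How often such an estimate holds was counted on some computed cases of the class; for further cases it may hold less often.

Each member's transition state is the exo one; the endo paths are not compared here.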